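Start with the alkene, `CN(C)C(=O)[C:9]1=[CH:6]CCCC1`. C9 carries the dimethylamide group and has no hydrogen, while C6 carries one hydrogen. Both carbons belong to a six-membered ring, and the other four ring atoms are methylene carbons. The partner, `[N-:2]=[N+:3]=[O:8]`, is a chain of three atoms with N2 at one end, N3 in the middle and O8 at the other end. N3 carries the formal positive charge and N2 the formal negative one. The product, `CN(C)C(=O)[C@@:9]12CCCC[C@@H:6]1[N:2]=[N:3][O:8]2`, has O8 on C9 and N2 on C6. The carbon with the dimethylamide group takes the oxygen, and the carbon with the hydrogen takes the nitrogen. Two bonds form, O8-C9 and N2-C6. C9-C6 drops to a single bond, and O8-N3 drops to a single bond.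

The step drawn here, read from left to right, is a 1,3-dipolar cycloaddition of nitrous oxide to an alkene.

The saddle point of this step and the minima on both sides were optimised at B3LYP-D3(BJ)/def2-SVP, and at the saddle point the reacting atoms form a ring of five atoms. Every other level here is a single point on those same geometries. How high is the barrier at the level of the optimisation, and what is the reaction energy? How far do those two numbers differ from level to level for this one saddle point?

Energies are given in electronic energy at B3LYP-D3(BJ)/def2-SVP in the gas phase and a barrier is counted from the separated molecules, unless something else is named. For this step the calculation finds a 30.0 kcal/mol barrier at B3LYP-D3(BJ)/def2-SVP in the gas phase, in electronic energy, above the separated molecules. Carrying on to the product, the step comes out with a -7.6 kcal/mol reaction energy at B3LYP-D3(BJ)/def2-SVP in the gas phase, in electronic energy, between the separate, relaxed molecules of the two sides.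

The next level changes both the functional and the basis set. A single point there gives a 32.2 kcal/mol barrier at M06-2X/6-31G(d)//B3LYP-D3(BJ)/def2-SVP in the gas phase, in electronic energy, above the separated molecules. Set against B3LYP-D3(BJ)/def2-SVP, M06-2X/6-31G(d)//B3LYP-D3(BJ)/def2-SVP raises the barrier, counted from the separated molecules, by 2.2 kcal/mol; both barriers are in electronic energy in the gas phase. For the product, the same single points come to a -16.9 kcal/mol reaction energy at M06-2X/6-31G(d)//B3LYP-D3(BJ)/def2-SVP in the gas phase, in electronic energy, between the separate, relaxed molecules of the two sides.

Now take a level that keeps the basis set of the optimisation and changes the functional. Here the step has a 34.0 kcal/mol barrier at ωB97X-D/def2-SVP//B3LYP-D3(BJ)/def2-SVP in the gas phase, in electronic energy, above the separated molecules. Set against B3LYP-D3(BJ)/def2-SVP, ωB97X-D/def2-SVP//B3LYP-D3(BJ)/def2-SVP raises the barrier, counted from the separated molecules, by 4.0 kcal/mol; both barriers are in electronic energy in the gas phase. The product lies at a -11.4 kcal/mol reaction energy at ωB97X-D/def2-SVP//B3LYP-D3(BJ)/def2-SVP in the gas phase, in electronic energy, between the separate, relaxed molecules of the two sides.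

The remaining level keeps that functional and changes the basis set. This single point yields a 38.1 kcal/mol barrier at ωB97X-D/def2-TZVP//B3LYP-D3(BJ)/def2-SVP in the gas phase, in electronic energy, above the separated molecules. The product comes out with a -5.9 kcal/mol reaction energy at ωB97X-D/def2-TZVP//B3LYP-D3(BJ)/def2-SVP in the gas phase, in electronic energy, between the separate, relaxed molecules of the two sides. Set against B3LYP-D3(BJ)/def2-SVP, ωB97X-D/def2-TZVP//B3LYP-D3(BJ)/def2-SVP raises the barrier, counted from the separated molecules, by 8.1 kcal/mol; both barriers are in electronic energy in the gas phase.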